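In `C[S:4]Cc1ccco1` the sulfur S4 carries a methyl group and a methylene group that leads to a furan ring. In `C/C=C/[CH2:2][Br:1]` the carbon C2 is a methylene group that bears the bromine Br1 and stands next to a carbon-carbon double bond. The reaction as drawn is `C[S:4]Cc1ccco1.C/C=C/[CH2:2][Br:1]>>C/C=C/[CH2:2][S@+:4](C)Cc1ccco1.[Br-:1]`. As drawn, from left to right, this step is a bimolecular alkylation of a sulfide by an alkyl halide to a sulfonium salt. S4-C2 forms in the same step in which C2-Br1 breaks. The sulfur ends with a positive formal charge, and the bromine leaves as bromide.

The forecaster reasoned that the furan ring would not conjugate with the sulfur lone pairs through the methylene, and it judged the sulfide an ordinary, moderately nucleophilic partner. The forecaster expected the adjacent double bond to stabilise the transition state through conjugation with the developing p orbital on C2. Backside approach at C2 should be easy, and bromide should be a good leaving group. The forecaster concluded that the barrier would lie somewhat below that of an unactivated primary alkyl bromide. For the reaction energy, the forecaster reasoned that the conversion of two neutral molecules into two ions would be costly without a polar solvent. The forecaster thought that the solvent would stabilise both ions, and it assumed that the new carbon-sulfur bond would compensate for the lost carbon-bromine bond. The forecaster expected a mildly downhill reaction energy.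

The question now is how high the climb is, and which kind of energy measures it. Energies are given in electronic energy at ωB97M-V/def2-TZVP//B3LYP-D3(BJ)/ma-def2-SVP (with p functions on hydrogen) in a conductor-like polarizable continuum model of acetonitrile, unless something else is named, and a barrier is counted from the separated molecules; the geometries were optimised in that medium too. In the calculation, the step has a 12.7 kcal/mol barrier in electronic energy above the separated molecules at ωB97M-V/def2-TZVP//B3LYP-D3(BJ)/ma-def2-SVP (with p functions on hydrogen) in a conductor-like polarizable continuum model of acetonitrile. As for the height of the climb, the blind forecast of 17.0 kcal/mol for the barrier in electronic energy above the separated molecules at ωB97M-V/def2-TZVP//B3LYP-D3(BJ)/ma-def2-SVP (with p functions on hydrogen) in a conductor-like polarizable continuum model of acetonitrile lies 4.3 kcal/mol over the calculated value.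

Every value that comes next belongs to the same saddle point. Zero-point energy is the vibrational energy that a molecule keeps even in its lowest vibrational state. With zero-point energy included, the step shows a 12.9 kcal/mol barrier in electronic energy with zero-point energy above the separated molecules at ωB97M-V/def2-TZVP//B3LYP-D3(BJ)/ma-def2-SVP (with p functions on hydrogen) in a conductor-like polarizable continuum model of acetonitrile. The next kind of energy is enthalpy, which gives a 13.2 kcal/mol barrier in enthalpy above the separated molecules at ωB97M-V/def2-TZVP//B3LYP-D3(BJ)/ma-def2-SVP (with p functions on hydrogen) in a conductor-like polarizable continuum model of acetonitrile. Going from electronic energy to enthalpy at B3LYP-D3(BJ)/ma-def2-SVP (with p functions on hydrogen) in a conductor-like polarizable continuum model of acetonitrile moves the barrier, counted from the separated molecules, by 0.5 kcal/mol, which counts as about the same.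

Free energy is the next stage of the comparison. The harmonic treatment gives a 23.6 kcal/mol barrier in free energy (harmonic, 1 atm) above the separated molecules at ωB97M-V/def2-TZVP//B3LYP-D3(BJ)/ma-def2-SVP (with p functions on hydrogen) in a conductor-like polarizable continuum model of acetonitrile. Going from electronic energy to free energy (harmonic, 1 atm) at B3LYP-D3(BJ)/ma-def2-SVP (with p functions on hydrogen) in a conductor-like polarizable continuum model of acetonitrile raises the barrier, counted from the separated molecules, by 10.9 kcal/mol. The treatment of the low modes is the next thing to vary, and it gives a 25.5 kcal/mol barrier in free energy (low modes after Grimme, 1 atm) above the separated molecules at ωB97M-V/def2-TZVP//B3LYP-D3(BJ)/ma-def2-SVP (with p functions on hydrogen) in a conductor-like polarizable continuum model of acetonitrile. The standard state remains. On the molar standard state, the harmonic treatment gives a 21.7 kcal/mol barrier in free energy (harmonic, 1 M) above the separated molecules at ωB97M-V/def2-TZVP//B3LYP-D3(BJ)/ma-def2-SVP (with p functions on hydrogen) in a conductor-like polarizable continuum model of acetonitrile. On that same standard state, the treatment of the low modes gives a 23.6 kcal/mol barrier in free energy (low modes after Grimme, 1 M) above the separated molecules at ωB97M-V/def2-TZVP//B3LYP-D3(BJ)/ma-def2-SVP (with p functions on hydrogen) in a conductor-like polarizable continuum model of acetonitrile.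

What remains is where the step leads. The path ends with a reaction energy in electronic energy between the minima at the two ends of the path at ωB97M-V/def2-TZVP//B3LYP-D3(BJ)/ma-def2-SVP (with p functions on hydrogen) in a conductor-like polarizable continuum model of acetonitrile that comes to -8.6 kcal/mol. It also carries a reaction energy in electronic energy between the minima at the two ends of the path at B3LYP-D3(BJ)/ma-def2-SVP (with p functions on hydrogen) in a conductor-like polarizable continuum model of acetonitrile that comes to -9.0 kcal/mol. The step further has a reaction energy in electronic energy between the separate, relaxed molecules of the two sides at ωB97M-V/def2-TZVP//B3LYP-D3(BJ)/ma-def2-SVP (with p functions on hydrogen) in a conductor-like polarizable continuum model of acetonitrile that comes to -6.1 kcal/mol. The blind forecast of -5.0 kcal/mol for the reaction energy in electronic energy between the separate, relaxed molecules of the two sides at ωB97M-V/def2-TZVP//B3LYP-D3(BJ)/ma-def2-SVP (with p functions on hydrogen) in a conductor-like polarizable continuum model of acetonitrile lies 1.1 kcal/mol over the calculated value and counts as a hit.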